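In `F[C:8]F.C[C:7](C=O)=[CH2:5]>>C[C@:7]1(C=O)[C:8](F)(F)[CH2:5]1`, the bonds to be made are C8-C5 and C8-C7, while C5-C7 drops to a single bond. The step drawn here, read from left to right, is an addition of a singlet carbene to an alkene (cyclopropanation). On the left stand two molecules. The carbene `F[C:8]F` is difluorocarbene: C8 bears two fluorine atoms and has no other bond. The alkene `[CH2:5]=[C:7](C)C=O` is methacrolein. Its C5 is a methylene end with two hydrogens, and its C7 bears a methyl group and a formyl group. On the right stands one molecule, the cyclopropane `C[C@@:7]1(C=O)[CH2:5][C:8]1(F)F`, whose three-membered ring consists of C5, C7 and C8. In this product C7 is a stereocentre, with four different neighbours: the methyl carbon, the formyl carbon, C8 and C5. The alkene has no stereocentre, and the drawing of the product picks out one of two mirror-image forms. The geometries come from B3LYP-D3(BJ)/def2-SVP and stay the same at both levels; the energies are electronic, in the gas phase; a reaction energy is the difference between the separate, relaxed molecules of the two sides. This step's reaction energy reads -52.6 kcal/mol at B3LYP-D3(BJ)/def2-SVP and -43.7 kcal/mol at B3LYP-D3(BJ)/def2-TZVP: a shift of +8.9 kcal/mol. For this class (153 counted steps), shifts run from +8.7 kcal/mol to +10.1 kcal/mol in eight cases of ten, with a median of +9.4 kcal/mol; this step, one of those counted, lies inside that span. For a further step of this class, its reaction energy at B3LYP-D3(BJ)/def2-SVP plus 9.4 kcal/mol stands for the one at B3LYP-D3(BJ)/def2-TZVP, give or take 0.7 kcal/mol, that span's farthest reach from its median; what the margin covers is the shift's spread among the counted steps, not the error of either level. Worked on this step, -52.6 kcal/mol plus 9.4 kcal/mol makes -43.2 kcal/mol; at B3LYP-D3(BJ)/def2-TZVP the calculation gives -43.7 kcal/mol; the difference, 0.5 kcal/mol, is inside the margin; without the median shift the two values lie 8.9 kcal/mol apart.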